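Let us put the changes on the board: in `CS[C:9](=[S:4])[O:8][C@@H:2](C(F)(F)F)[CH2:6]C=O>>CS[C:9]([SH:4])=[O:8].O=C/[CH:6]=[CH:2]\C(F)(F)F` the bonds that have to be made and broken are three, with H6-S4 forming while H6-C6 and C2-O8 break. We read the rest off the drawing. C2 carries the trifluoromethyl group and O8. Its neighbour C6 carries H6 and the aldehyde group. C9 carries the methylthio group, O8 and S4. On the right-hand side, C6-C2 has become a double bond, O8-C9 has become a double bond, and C9-S4 has dropped to a single bond, with the former H6 now sitting on S4. As drawn, from left to right, this step is a Chugaev elimination.

We locate the saddle point and the minima on both sides at B3LYP-D3(BJ)/def2-SVP, and at that saddle point the reacting atoms H6, S4, C9, O8, C2 and C6 form a ring of six atoms. Every other level we use is a single point on those geometries. Two questions go up on the board. How high is this saddle point at each level? And how far apart do the levels put the two sides of the reaction?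

The setting, unless another is named: electronic energy, B3LYP-D3(BJ)/def2-SVP, the gas phase, with a barrier measured from the reactant at its lowest located minimum. We begin at the geometries' own level, where the calculation gives a 38.1 kcal/mol barrier at B3LYP-D3(BJ)/def2-SVP in the gas phase, in electronic energy, above the reactant at its lowest located minimum. The first single point comes out at a 46.4 kcal/mol barrier at M06-2X/6-31G(d)//B3LYP-D3(BJ)/def2-SVP in the gas phase, in electronic energy, above the reactant at its lowest located minimum. The second single point, with its own functional and its own basis set, comes out at a 41.8 kcal/mol barrier at ωB97X-D/6-311+G(d,p)//B3LYP-D3(BJ)/def2-SVP in the gas phase, in electronic energy, above the reactant at its lowest located minimum.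

Now we look at the far end of the path, where the two products `CSC(=O)S` and `O=C/C=C\C(F)(F)F` have parted. Starting again from the geometries' own level, we find a 15.4 kcal/mol reaction energy at B3LYP-D3(BJ)/def2-SVP in the gas phase, in electronic energy, between the separate, relaxed molecules of the two sides. The first single point puts it at a 20.8 kcal/mol reaction energy at M06-2X/6-31G(d)//B3LYP-D3(BJ)/def2-SVP in the gas phase, in electronic energy, between the separate, relaxed molecules of the two sides. For the second single point, we write down a 10.9 kcal/mol reaction energy at ωB97X-D/6-311+G(d,p)//B3LYP-D3(BJ)/def2-SVP in the gas phase, in electronic energy, between the separate, relaxed molecules of the two sides.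

Back to the saddle point, then, and to the size of each difference, in the same order as before. For the first of the two single points, with B3LYP-D3(BJ)/def2-SVP as the reference, M06-2X/6-31G(d)//B3LYP-D3(BJ)/def2-SVP gives a barrier, counted from the reactant at its lowest located minimum, that is 8.3 kcal/mol higher, in electronic energy in the gas phase. For the second, with B3LYP-D3(BJ)/def2-SVP as the reference, ωB97X-D/6-311+G(d,p)//B3LYP-D3(BJ)/def2-SVP gives a barrier, counted from the reactant at its lowest located minimum, that is 3.7 kcal/mol higher, in electronic energy in the gas phase.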